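In `CC(C)[C:9](/[CH:3]=[CH:7]\[CH:8]=[CH2:6])=[O:1]>>CC(C)[C:9]1=[CH:3][CH:7]=[CH:8][CH2:6][O:1]1`, C6-O1 forms as a new bond, while C6-C8, C7-C3 and C9-O1 each drop to a single bond. The step drawn here, read from left to right, is a 6 pi electrocyclic ring closure. The reactant is an open-chain ketone. Its carbonyl carbon C9 carries O1 through a double bond, an isopropyl group, and a chain that runs through C3, C7 and C8 to C6. Along that chain, C3 and C7 are joined by a double bond, C7 and C8 by a single bond, and C8 and C6 by a double bond, so three double bonds alternate with two single bonds over the six atoms from O1 to C6. The double bond between C3 and C7 is drawn cis, with C9 and C8 on the same side of it. Atom C6 is a methylene end with two hydrogens, while C8, C7 and C3 bear one hydrogen each. The two atoms that become bonded are the ends of this six-atom chain, O1 and C6. The isopropyl group on C9 is the only substituent on the chain, and its own bonds stay unchanged. No hydrogen moves, and neither structure carries a formal charge. The product holds a six-membered ring of O1, C9, C3, C7, C8 and C6, closed by the new C6-O1 bond. In that ring C8-C7 and C3-C9 each rise to a double bond, O1 is an ether oxygen between C9 and C6, and C6 is a saturated methylene carbon. Geometries from B3LYP-D3(BJ)/def2-SVP; on them electronic energies in the gas phase, barriers from the reactant at its lowest located minimum. From M06-2X/def2-TZVP to ωB97M-V/def2-TZVP this step's barrier goes from 23.4 kcal/mol to 22.2 kcal/mol: by -1.2 kcal/mol. Eight of ten of the 171 steps of its class computed alike show a move between -1.0 kcal/mol and +0.2 kcal/mol, with a median of -0.4 kcal/mol: this step lies under the lower end of that span. The class's median move, -0.4 kcal/mol, is small: what counts on a next step of this class computed alike is the allowance: the barrier at M06-2X/def2-TZVP with the median added came within 0.6 kcal/mol of the barrier at ωB97M-V/def2-TZVP in eight of ten or more of these steps. This step's own sum, 23.0 kcal/mol, misses its barrier at ωB97M-V/def2-TZVP by 0.8 kcal/mol: more than the allowance.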